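Two structures and a list of changing bonds were open to the forecaster in this case; no number of the calculation was. The step as drawn is `c1(OCc2c3c(ncc2)cccn3)c(cc(OC)nc1)[CH:11]=[O:8].C1[N:9]([C@H]([C:5]([OH:7])=O)CC1)/[CH:4]=[CH:2]\C>>c1(cc(c(OCc2c3c(ncc2)cccn3)cn1)[C@@H:11]([C@H:2](C)/[CH:4]=[N+:9]1\[C@H]([C:5](=O)[O-:7])CCC1)[OH:8])OC`. The change drawn is an addition of a proline enamine to an aldehyde.

In the substrate, C11 is the aldehyde carbon and carries O8 by a double bond. In the propanal proline enamine, C2 is double-bonded to C4, C4 bears N9, and the carboxylic acid group holds H7 on O7. In the product C2 is bonded to C11, the former H7 sits on O8, C4 is double-bonded to N9, N9 bears a positive formal charge, and O7 bears a negative one. C11-C2 forms, O8-H7 forms and H7-O7 breaks. C4-C2 drops to a single bond, N9-C4 turns into a double bond and C11-O8 becomes single.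

The forecaster reasoned that C2 would attack C11 while the acid handed H7 to O8. The forecaster argued that separating charge in the gas phase should be costly without this proton delivery. The forecaster concluded that the proton transfer should be well advanced while the new carbon-carbon bond was only partly formed. The forecaster judged the aldehyde fairly electrophilic because of its electron-poor pyridine ring. It expected a somewhat early carbon-carbon bond for that reason. The forecaster expected H7-O7 to be clearly stretched with the proton roughly shared and leaning toward O8. For the barrier the forecaster pictured the acid proton bound in the reactants to the aldehyde oxygen or to a ring nitrogen. It reasoned that losing this weak contact would be only partly repaid by the organized transition state. It expected a barrier above that of ideally arranged reactants and far below that of an uncatalyzed addition.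

Both energies and geometries were obtained with the neural network potential OrbMol v2. The measure is gas-phase electronic energy, from the partners' complex. Across the step the computation shows a 15.5 kcal/mol barrier. The blind guess of 13.0 kcal/mol for the barrier came out 2.5 kcal/mol too low. The step as a whole comes out with a -5.7 kcal/mol reaction energy from one end of the path to the other. Just one starting arrangement and conformer of the partners was followed.

GFN2-xTB gave the Wiberg bond orders. The three bonds drawn as made or broken stand at a C11-C2 bond order of 0.47 at the saddle, an O8-H7 bond order of 0.16 and an H7-O7 bond order of 0.67. By these bond orders the proton transfer is less advanced than forecast, and trails the carbon-carbon bond instead of leading it. Beside them stand a C4-C2 bond order of 1.31 and an N9-C4 bond order of 1.44. For O8 and O7 the bonds to carbon come out as a C11-O8 bond order of 1.41 and an O7-C5 bond order of 1.26.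

Now the distances. Between the two carbons the optimised structure shows C11-C2 of length 1.89 Å at the saddle. The forecast of 2.00 Å for C11-C2 proved 0.11 Å too long. In the product the same two atoms stand at a C11-C2 distance of 1.56 Å in the path's last minimum. Around the proton, the product has an O8-H7 distance of 0.99 Å at the path's product end, and the saddle point has O8-H7 at 1.46 Å at the saddle point. Then comes the acid's own bond to its proton, with H7-O7 measuring 0.98 Å at the reactant end in the reactant and an H7-O7 distance of 1.04 Å in the transition state at the transition state. The guess of 1.20 Å for H7-O7 lay 0.16 Å too long. The guess of a roughly shared proton leaning toward O8 did not hold, as H7 is still much closer to O7 at the saddle. The potential mimics ωB97M-V in def2-TZVPD. To match DFT on steps of this kind, the energy of the saddle point was lowered by three tenths of a kcal/mol. Electronic energies include no zero-point energy, while a hydrogen moves in this step.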